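Which bonds change between the labelled atoms in the step `N#Cc1ccc(/[N:4]=[CH:2]/[CH:7]=[N+:5]=[N-:6])cc1>>N#Cc1ccc(-[n:4]2[cH:2][cH:7][n:5][n:6]2)cc1`, and what sits at each reacting atom?

As drawn, from left to right, this step is a ring closure of an alpha-diazoimine to a 1,2,3-triazole.

The bond to be made is N4-N6, and no bond between two labelled atoms has to be broken. N4-C2 and C7-N5 drop to single bonds, and C2-C7 rises to a double bond. The reactant is an open chain of five labelled atoms, running N4, C2, C7, N5, N6, with a para-cyanophenyl group on N4. N4 bears that aryl group, carries no hydrogen and is joined to C2 by a double bond. C2 bears one hydrogen and is joined by a single bond to C7, which also bears one hydrogen. C7 carries the diazo group: it is doubly bonded to N5, and N5 is doubly bonded to the terminal atom N6. N5 has a formal positive charge and N6 a formal negative charge. The cyano group stands on the benzene ring para to N4, and none of its atoms is labelled. N4 and N6 are the two ends of the chain, so the new bond closes a ring. The product is a five-membered ring of three nitrogens and two carbons, in which the three nitrogens stand in a row. N4 now bears the aryl group and is bonded to both C2 and N6. C2 and C7 each still bear one hydrogen.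

On geometries from B3LYP-D3(BJ)/def2-SVP throughout: electronic energies in the gas phase, with barriers from the minimum at the reactant end of the path.

The barrier of this step: 12.3 kcal/mol at M06-2X/def2-TZVP; 10.0 kcal/mol at ωB97M-V/def2-TZVP; the move, -2.3 kcal/mol.

The 31 steps of its class computed alike show -2.2 kcal/mol in the median for that change, eight of ten between -2.3 kcal/mol and -2.2 kcal/mol: this step lies at the lower edge of that span.

In eight of ten or more of these steps the class's median, added to the barrier at M06-2X/def2-TZVP, gave the barrier at ωB97M-V/def2-TZVP to within 0.1 kcal/mol: on a next step of the class computed alike allow for that much.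

For this step the sum is 10.1 kcal/mol and the barrier at ωB97M-V/def2-TZVP 10.0 kcal/mol: 0.1 kcal/mol apart, within the allowance; without the median added the miss is 2.3 kcal/mol; this step is itself among the 31 steps counted.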